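Student: Which bonds have to be made and broken in `C[C:1]([CH3:6])=[CH:7][N-:2][N+:4]#[C:8]C1OCCO1>>C[C:1](=[CH2:6])/[CH:7]=[N:2]\[N:4]=[CH:8]\C1OCCO1`, and how high is the barrier?

Tutor: The bond to make is H6-C8, and the bond to break is H6-C6. As drawn, from left to right, this step is a [1,6] shift of hydrogen from a methyl group, cis to the dipole on the far carbon of the vinyl group, to the nitrile carbon of an N-vinyl nitrile imine, giving an azine. This shift is one of two rival steps of this nitrile imine, and this calculation does not show it to beat the other, ring closure to a 4H-pyrazole.

In the reactant, C1 carries two methyl groups, one unlabelled and the other C6, which holds H6, and C1 is double-bonded to C7. C7 bears one hydrogen and is joined to N2. N2 has a formal negative charge and N4 a formal positive charge, and N4 is triple-bonded to C8. C8 has one further substituent, a five-membered ring of three carbons and two oxygens, attached through the carbon that lies between the two oxygens.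

H6 passes from C6 to C8, which then carries that hydrogen and the ring. C6 is left as a methylene end, as C6-C1 rises to a double bond. C1-C7 drops to a single bond, and C7-N2 rises to a double bond. N4-C8, drawn triple in the reactant, is drawn double in the product. The product carries no formal charges. As drawn there, C1 and N4 stand cis across C7-N2, while N2 and the ring stand trans across N4-C8.

All barriers rest on electronic energies from B3LYP-D3(BJ)/def2-SVP; as its zero a barrier has the reactant at its lowest located minimum; the geometries are those optimised in the gas phase, and a solvent model enters by single-point energies on them. This step has a barrier of 25.7 kcal/mol in the gas phase and one of 24.9 kcal/mol in a conductor-like polarizable continuum model of acetonitrile: the change of medium shifts the barrier by -0.8 kcal/mol. Among the steps counted for the class, 99 in all, the same change of medium shifts the barrier by -0.7 kcal/mol in the median, and by -1.1 kcal/mol to -0.3 kcal/mol in eight of ten; this step belongs to those counted and lies within that span. When a further step of the class is taken up, the barrier in the gas phase less 0.7 kcal/mol serves as the estimate of the one in the conductor-like model of acetonitrile; the margin that goes with the estimate is 0.4 kcal/mol, the span's greatest distance from the median; no error of a continuum model is in that margin, only the spread of the shift; with 0.4 kcal/mol of margin on 0.7 kcal/mol, eight cases of ten share the sign of the shift, while its size runs from -1.1 kcal/mol to -0.3 kcal/mol: which way is settled, how far is not. Taking this step as the case, 25.7 kcal/mol less 0.7 kcal/mol is 25.0 kcal/mol, while the conductor-like model of acetonitrile gives 24.9 kcal/mol, and that leaves 0.1 kcal/mol, inside the margin; with nothing taken off the gap would be 0.8 kcal/mol.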